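Exam question: how does `C[C:4]#[C:2][CH2:5][B:3](OC)OC` react with `[O:6]=[CH:9]C(F)(F)F`, and in what sequence do the bonds change?

Boron B3 carries two methoxy groups and the methylene carbon C5. C5 is joined to C2, C2 is triple-bonded to C4, and C4 bears a methyl group. In the second molecule the carbonyl carbon C9 carries one hydrogen and a trifluoromethyl group and is double-bonded to O6. The reaction as drawn is `CO[B:3](OC)[CH2:5][C:2]#[C:4]C.FC(F)(F)[CH:9]=[O:6]>>CO[B:3](OC)[O:6][C@H:9](C(F)(F)F)[C:4](C)=[C:2]=[CH2:5]`. The step drawn here, read from left to right, is a propargylboration of an aldehyde, in which the far end of the triple bond takes the carbonyl carbon over a ring of six.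

Reading the two sides, two bonds form, C4-C9 and B3-O6, and one breaks, C5-B3. B3 ends with three oxygen atoms around it, and C9 ends with four different substituents: hydrogen, O6, C4 and the trifluoromethyl group. C2-C5 gains double-bond character and O6-C9 drops to a single bond, while C4-C2 goes from a triple to a double bond. In the drawn product C4, C2 and C5 stand in a row joined by two double bonds, and C4 keeps its methyl group. The ring of six runs through B3, O6, C9, C4, C2 and C5.

For the numbers below, by bond order is meant the Wiberg bond order in the IAO basis, by charge the IAO charge. Energies are given in electronic energy at B3LYP-D3(BJ)/def2-SVP in the gas phase and a barrier is counted from the complex of the two partners, unless something else is named. The atoms to watch are B3, O6, C4, C9 and C5: the point at 2% of the stretch of the path in which the bonds change has an electronic energy at B3LYP-D3(BJ)/def2-SVP in the gas phase of 3.9 kcal/mol above the complex of the two partners, with 2.87 Å for C4-C9 (bond order 0.04), 2.23 Å for B3-O6 (0.14), 1.61 Å for C5-B3 (0.90).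

Where does the transition state lie? The transition state is reached at 47% of the stretch of the path in which the bonds change. How far have the bond changes come there? Judged by how far the bond changes have come at the transition state, 33% on average (under 40% early, over 60% late), the transition state is early; the per cent of the stretch says where it lies on the way, which is another measure. How high does the path climb to reach it? The calculation gives a 9.6 kcal/mol barrier above the complex of the two partners, in electronic energy at B3LYP-D3(BJ)/def2-SVP in the gas phase. Beside it stands a 12.8 kcal/mol barrier above the complex of the two partners, in electronic energy at ωB97M-V/def2-TZVP//B3LYP-D3(BJ)/def2-SVP in the gas phase.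

Which of the two new bonds has come further? B3-O6 is further along than C4-C9 at the transition state. Do B3-O6 and C5-B3 change together or one after the other? Along the path B3-O6 changes before C5-B3.

Turn again to B3, O6, C4, C9 and C5: the point at 50% of the stretch of the path in which the bonds change has an electronic energy at B3LYP-D3(BJ)/def2-SVP in the gas phase of 9.5 kcal/mol above the complex of the two partners, with 2.33 Å for C4-C9 (bond order 0.26), 1.61 Å for B3-O6 (0.61), 1.73 Å for C5-B3 (0.69). At 50% of that stretch the path is not yet at its end: the energy there lies 53.7 kcal/mol above the minimum at the product end of the path. The step has a -44.2 kcal/mol reaction energy between the minima at the two ends of the path, in electronic energy at B3LYP-D3(BJ)/def2-SVP in the gas phase.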